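Let us begin with what the forecaster could see: the structures on the board, the bonds that change, the level and the medium, and no number from the calculation at all. Here is the reaction as drawn: `C[C:3](=[C:5]=N)[CH2:4][C:9](N)=O>>[H]/N=[C:5](/[C:9](N)=O)[C:3](C)=[CH2:4]`. We read it from the left. C3 carries a methyl group and is double-bonded to C5, and C5 is double-bonded to nitrogen. C4 is a methylene that joins C3 to the amide carbon C9. On the right, C9 sits on C5, which is now an imine carbon, and C4 is a terminal methylene on C3. So C9-C5 forms and C9-C4 breaks, while C3-C4 rises to a double bond and C5-C3 drops to a single bond. The amide group travels from C4 to C5 across C3.

Now we follow the reasoning made from that drawing. The forecaster pictured C9 bridging C4 and C5 in a ring of four atoms with C3 as the hinge. The forecaster reasoned that such a shift of a carbon group was costly because the migrating carbon could not bond well to both ends at once. It reasoned that the amide carbon would offer some relief through its carbonyl group, and that C5 would be unusually receptive to a new carbon bond. The forecaster judged that these effects would set the height of the barrier. The forecaster expected C9-C5 to be the longer of the two partial bonds at the saddle point. The forecaster expected those two partial bonds to be of comparable size, and it concluded that the transition state would be central.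

Now we go to the calculation, and we fix our terms: unless something else is named, an energy here is an electronic energy at ωB97M-V/def2-TZVP on geometries from B3LYP-D3(BJ)/def2-SVP in the gas phase, and a barrier is counted from the minimum at the reactant end of the path. We start with the height of the climb. The calculation arrives at an 86.3 kcal/mol barrier in electronic energy above the minimum at the reactant end of the path at ωB97M-V/def2-TZVP//B3LYP-D3(BJ)/def2-SVP in the gas phase. The blind forecast of 34.0 kcal/mol for the barrier in electronic energy above the minimum at the reactant end of the path at ωB97M-V/def2-TZVP//B3LYP-D3(BJ)/def2-SVP in the gas phase lies 52.3 kcal/mol under the calculated value.

Next we take the geometry, beginning with the new bond. It ends up as C9-C5 at 1.53 Å at the product end of the path. The optimised saddle point has C9-C5 at 1.98 Å at the transition state. The forecast of 2.15 Å for C9-C5 is 0.17 Å longer than the calculated value. The bond being given up starts as C9-C4 at 1.54 Å at the reactant end of the path, and the saddle point has C9-C4 at 2.04 Å at the transition state. The forecast of 1.98 Å for C9-C4 is 0.06 Å shorter than the calculated value and counts as a hit. But the guess that C9-C5 would be the longer of the two partial bonds does not hold: it comes out the shorter.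

We need one further convention for the electronic side of the picture: by bond order is meant the Wiberg bond order in the IAO basis, by charge the IAO charge, at B3LYP-D3(BJ)/def2-SVP. On the board we write a bond order of 0.38 for C9-C5 at the transition state and a bond order of 0.42 for C9-C4. The two bonds at C3 in the ring show a bond order of 1.23 for C3-C4 and a bond order of 1.23 for C5-C3. Let us put the charges in pairs. The atom that the amide group leaves has C4 with a charge of -0.28 e at the reactant end of the path and C4 with a charge of -0.37 e at the transition state. For the atom that receives it we note C5 with a charge of 0.18 e at the reactant end of the path and C5 with a charge of 0.12 e at the transition state. The travelling carbon appears as C9 with a charge of 0.43 e at the reactant end of the path and C9 with a charge of 0.43 e at the transition state.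

What does the path look like as a whole? Along the path the bonds change in one stage, and the saddle point carries a synchronicity of 0.84 at the transition state. How far have the two bonds come? C9-C5 has covered 40% of the way to its product bond order at the transition state, and C9-C4 has covered 55% of the way to its product bond order. On average the two forming and breaking bonds stand at 48% of their change in bond order. On where the saddle point sits along the path, the blind forecast that the transition state would be central holds: the transition state is central.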